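Bonds to make in `C[C:1](=[O:7])[CH:9]=[C:8]=[O:2].CS[C:4]#[C:6]C>>CS[c:4]1[c:8](=[O:2])[cH:9][c:1](C)[o:7][c:6]1C`: O7-C6 and C8-C4. Bonds to break outright: none; everything else that changes is a drawn double or triple bond moving along the chain of atoms.

As drawn, from left to right, this step is a [4+2] cycloaddition of an alpha-oxoketene with an alkyne to a 4H-pyran-4-one.

Take the ketene partner, `C[C:1](=[O:7])[CH:9]=[C:8]=[O:2]`, and read along it. O7 is double-bonded to C1, C1 is single-bonded to C9, and C9 is double-bonded to C8, which is double-bonded in turn to O2. C1 also carries a methyl group, C9 carries one hydrogen, and C8 carries nothing beyond its two double bonds. The atoms that matter are the ends of the stretch O7, C1, C9, C8: O7 is the oxygen of the acetyl group, and C8 is the ketene carbon.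

Now the alkyne, `CS[C:4]#[C:6]C`. C4 and C6 share the triple bond and neither has a hydrogen. C4 carries the methylthio group, with sulfur directly on it, and C6 carries a methyl group.

Pairing, as drawn: the ketene carbon C8 goes to C4, the sulfur-bearing end of the alkyne, and O7 goes to C6, the methyl-bearing end.

In the same step O7-C1 drops to a single bond, C9-C8 drops to a single bond, C1-C9 rises to a double bond, and C6-C4 goes from triple to double.

New in `CS[c:4]1[c:6](C)[o:7][c:1](C)[cH:9][c:8]1=[O:2]` is a six-membered ring holding O7 as its one ring oxygen. C8 now bears O2 as a carbonyl oxygen outside the ring and is bonded to C4, which keeps its sulfur; C6 keeps its methyl group and is now bonded to O7.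

Electronic energies in the gas phase, barriers from the separated molecules; both levels on geometries from B3LYP-D3(BJ)/def2-SVP.

This step's barrier is 13.1 kcal/mol at B3LYP-D3(BJ)/def2-SVP and 21.2 kcal/mol at ωB97M-V/def2-TZVP: it moves by +8.1 kcal/mol.

The class's own record, 127 steps computed alike: a median move of +7.4 kcal/mol, eight of ten from +6.1 kcal/mol to +8.2 kcal/mol: this step lies inside that span.

Add the class's median to a barrier at B3LYP-D3(BJ)/def2-SVP: in eight of ten or more of these steps the sum lay within 1.3 kcal/mol of the barrier at ωB97M-V/def2-TZVP; on a next step of the class allow for as much.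

On this step itself 13.1 kcal/mol with the median added gives 20.5 kcal/mol, 0.7 kcal/mol from the 21.2 kcal/mol at ωB97M-V/def2-TZVP: within that allowance; with nothing added the two barriers lie 8.1 kcal/mol apart; this step is one of the 127 steps counted.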